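Which bonds have to be made and broken, label by label, in `C=C(C)[CH2:3][NH2:2].O=[C:9]=[NH:5]>>[H]/[N:2]=[CH:3]/C(=C)C.O=[CH:9][NH2:5]`? A class here gathers steps in which the same bonds change; in this step a carbon-hydrogen bond forms, a hydrogen-nitrogen bond forms, a carbon-hydrogen bond breaks, a hydrogen-nitrogen bond breaks, a carbon-nitrogen single bond becomes a double bond and a carbon-nitrogen double bond becomes a single bond; its fellow members are steps that start from two molecules, from a public data set, recomputed here. The sorting looks at the changing bonds and at which of them share an atom, at nothing beyond in the molecules; the members hold up to 9 non-hydrogen atoms.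

You can read the answer off the drawing: C9-H3 and N5-H2 have to be made, and C3-H3 and N2-H2 have to be broken. What do you start from? On the left stands an amine. Its N2 carries two hydrogens, H2 among them, and sits on the methylene carbon C3, which bears H3 and a second hydrogen. C3 is also bonded to an alkene carbon that holds a methyl group and a terminal methylene. The partner is isocyanic acid, where C9 has one double bond to oxygen and another to N5, and N5 bears one hydrogen. What happens between the heavier atoms? C3-N2 rises to a double bond, and N5-C9 drops to a single bond. At the saddle point the reacting atoms form a ring of six atoms: C3, H3, C9, N5, H2 and N2. And what is new on the right? You get an imine, whose N2 now bears one hydrogen, and formamide, whose C9 now bears the former H3 and whose N5 now bears two hydrogens.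

Both barriers are electronic energies in the gas phase, counted from the separated molecules, on geometries from B3LYP-D3(BJ)/def2-SVP. +11.7 kcal/mol: by so much this step's barrier moves from B3LYP-D3(BJ)/def2-SVP, 32.5 kcal/mol, to ωB97M-V/def2-TZVP, 44.2 kcal/mol. Of its class 33 steps are computed alike: for them that move has a median of +10.6 kcal/mol, and eight of ten lie between +10.0 kcal/mol and +12.0 kcal/mol: this step lies inside that span. The barrier at ωB97M-V/def2-TZVP of a next step computed alike is estimated by its barrier at B3LYP-D3(BJ)/def2-SVP with the class's median added, give or take 1.4 kcal/mol: the sum lay that near in eight of ten or more of the steps counted. If nothing is added, this step's barrier at B3LYP-D3(BJ)/def2-SVP is 11.7 kcal/mol off the one at ωB97M-V/def2-TZVP; adding the median gives 43.1 kcal/mol and leaves 1.1 kcal/mol: within the allowance. The 33 steps counted include this step.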